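`CC[C:1](C)=[N+:7]=[N-:8].CC(=O)OC[C:2]#[C:4]C`

Two new bonds have to be made in this step, C1-C4 and N8-C2, and you can read both off the reaction as drawn: `CC[C:1](C)=[N+:7]=[N-:8].CC(=O)OC[C:2]#[C:4]C>>CC[C@:1]1(C)[N:7]=[N:8][C:2](COC(C)=O)=[C:4]1C`.

Take the left side. You have a diazo compound in which C1 carries an ethyl group and a methyl group and is doubly bonded to N7. N7 bears the formal positive charge, and N8, at the end of the chain, bears the formal negative one. The partner is an alkyne: C2 and C4 are joined by a triple bond, C4 carries a methyl group, and C2 carries a methylene group that leads through oxygen to an acetate.

Now the right side. C1, N7, N8, C2 and C4 make up a ring of five atoms, and the two formal charges are gone. C1-N7 drops to a single bond, and C2 and C4 are now joined by a double bond. Notice the pairing: C1 joins C4, and N8 joins C2. That places the carbon bearing the acetate arm next to N8 in the ring, and the carbon bearing the methyl group next to C1. C1 ends up with four different neighbours: the ethyl group, the methyl group, N7 and C4.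

The step drawn here, read from left to right, is a 1,3-dipolar cycloaddition of a diazo compound to an alkyne.

You need two conventions for the walk along the path. First, what follows is electronic energy at B3LYP-D3(BJ)/def2-SVP in the gas phase, with each barrier counted from the complex of the two partners, wherever nothing else is named. Bond orders are Wiberg bond orders in the IAO basis.

Start by looking at the two pairs of atoms C1 and C4, and N8 and C2. 25% into the stretch of the path in which the bonds change, the electronic energy at B3LYP-D3(BJ)/def2-SVP in the gas phase stands at 15.7 kcal/mol above the complex of the two partners; C1-C4 is 2.38 Å long (bond order 0.20), N8-C2 is 2.38 Å long (0.18).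

With C1-C4 and N8-C2 forming, where does the transition state lie? The transition state is reached at 31% of the stretch of the path in which the bonds change.

How high is the barrier to making C1-C4 and N8-C2? In the calculation the climb comes out as a 16.0 kcal/mol barrier in electronic energy above the complex of the two partners at B3LYP-D3(BJ)/def2-SVP in the gas phase. Right beside it stands a 16.8 kcal/mol barrier in electronic energy above the complex of the two partners at ωB97M-V/def2-TZVP//B3LYP-D3(BJ)/def2-SVP in the gas phase.

How far have C1-C4 and N8-C2 come at the transition state? Early or late is judged here by the bond orders: on average the two forming bonds have come 24% of their way at the transition state (early under 40%, late over 60%), which makes it early; the place on the way, in per cent of the stretch, is a second measure.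

Look again at C1-C4 and N8-C2, this time beyond the transition state. 74% into the stretch of the path in which the bonds change, the electronic energy at B3LYP-D3(BJ)/def2-SVP in the gas phase stands at 11.4 kcal/mol below the complex of the two partners; C1-C4 is 1.76 Å long (bond order 0.83), N8-C2 is 1.87 Å long (0.74).

The point at 74% of that stretch is not the path's end: its energy stands 39.4 kcal/mol above the minimum at the product end of the path. The calculation gives a -50.8 kcal/mol reaction energy in electronic energy between the minima at the two ends of the path at B3LYP-D3(BJ)/def2-SVP in the gas phase.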